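`COC(=O)[N:1]=[N+:9]=[N-:6].C/[CH:2]=[CH:7]\C1OCCO1`

I start with the bonds. N1-C2 has to be made. N6-C7 has to be made. Here is the whole change: `COC(=O)[N:1]=[N+:9]=[N-:6].C/[CH:2]=[CH:7]\C1OCCO1>>COC(=O)[N:1]1[N:9]=[N:6][C@@H:7](C2OCCO2)[C@H:2]1C`. No drawn bond breaks outright. C2-C7 drops to a single bond, and N1-N9 drops to a single bond. N9-N6 is drawn double on both sides.

Now I place the groups. In the azide, N1 carries the ester group, N9 is the middle nitrogen and N6 is the terminal one. N9 bears the formal plus charge and N6 the formal minus charge. In the alkene, C2 carries a methyl group and C7 carries a dioxolane ring, a ring of five atoms with two oxygens. Each of these two carbons has one hydrogen.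

On the product side I count again. The product holds a new ring of five atoms. In it N1 is bonded to N9 and C2, N6 is bonded to N9 and C7, and C2 is bonded to C7. The ester group stays on N1. The product carries no formal charges.

The step drawn here, read from left to right, is a 1,3-dipolar cycloaddition of an azide to an alkene.

I commit to one route: I walk the path from the reactant end and stop at each open point. One convention: unless something else is named, barriers are counted from the complex of the two partners and given in electronic energy, in the gas phase, at B3LYP-D3(BJ)/def2-SVP. And one more: by bond order is meant the Wiberg bond order in the IAO basis, by charge the IAO charge.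

I watch N1 and C2, and with them N6 and C7. 25% into the stretch of the path in which the bonds change, the electronic energy at B3LYP-D3(BJ)/def2-SVP in the gas phase stands at 19.1 kcal/mol above the complex of the two partners; N1-C2 is 2.35 Å long (bond order 0.15), N6-C7 is 2.37 Å long (0.18).

Where does the transition state lie in the stretch that forms N1-C2 and N6-C7? 41% of the stretch of the path in which the bonds change lies before the transition state.

How high does the transition state of N1, C2, N6 and C7 stand? The climb to it comes out as a barrier of 20.9 kcal/mol at B3LYP-D3(BJ)/def2-SVP in the gas phase, in electronic energy, above the complex of the two partners. Right beside it stands a barrier of 25.0 kcal/mol at ωB97M-V/def2-TZVP//B3LYP-D3(BJ)/def2-SVP in the gas phase, in electronic energy, above the complex of the two partners.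

How far have the forming bonds N1-C2 and N6-C7 come at the transition state? Early or late is judged here by the bond orders: on average the two forming bonds have come 32% of their way at the transition state (early under 40%, late over 60%), which makes it early; the place on the way, in per cent of the stretch, is a second measure. The path has a single stage.

I go back to N1-C2 and N6-C7 once more. 97% into the stretch of the path in which the bonds change, the electronic energy at B3LYP-D3(BJ)/def2-SVP in the gas phase stands at 11.6 kcal/mol below the complex of the two partners; N1-C2 is 1.65 Å long (bond order 0.85), N6-C7 is 1.53 Å long (0.95).

I note that the point at 97% of that stretch is not the path's end: its energy stands 11.8 kcal/mol above the minimum at the product end of the path. The calculation gives a -23.4 kcal/mol reaction energy at B3LYP-D3(BJ)/def2-SVP in the gas phase, in electronic energy, between the minima at the two ends of the path.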